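Look at the groups on the reacting atoms in this reaction: `CO[C:1](=O)[CH-:4][N+:7](C)(C)[CH2:5][C:8](Br)=[CH2:2]>>CO[C:1](=O)[C@@H:4]([CH2:2][C:8](Br)=[CH2:5])[N:7](C)C`. As drawn, from left to right, this step is a [2,3]-sigmatropic rearrangement of an allylic sulfonium or ammonium ylide. What do you see at C4 in the reactant? C4 carries one hydrogen, the formal negative charge and the methyl ester group, attached through C1. Its neighbour N7 carries the formal positive charge, two methyl groups and the methylene carbon C5. C5 is bonded to C8, and C8 bears a bromine atom and a double bond to the terminal methylene carbon C2. Which bonds change between these atoms? C5-N7 breaks and C2-C4 forms. C2-C8 drops to a single bond, and C8-C5 rises to a double bond. What is new in the product? Both formal charges are gone: N7 is a neutral dimethylamino group on C4, C4 bears C2 as a methylene substituent, and C5 is the terminal methylene on C8. Electronic energies in the gas phase, barriers from the reactant at its lowest located minimum; both levels on geometries from B3LYP-D3(BJ)/def2-SVP. The barrier of this step: 11.5 kcal/mol at M06-2X/def2-TZVP; 12.3 kcal/mol at ωB97M-V/def2-TZVP; the move, +0.8 kcal/mol. In its class 67 steps are computed alike, median move +0.9 kcal/mol; eight of ten are found in the span from +0.5 kcal/mol to +1.5 kcal/mol: this step lies inside that span. Take the barrier at M06-2X/def2-TZVP of a next step computed alike and add the median of its class; the barrier at ωB97M-V/def2-TZVP should lie within 0.6 kcal/mol of that: the sum lay that near in eight of ten or more of the steps counted. Taken as it is, this step's barrier at M06-2X/def2-TZVP misses the one at ωB97M-V/def2-TZVP by 0.8 kcal/mol; after the median is added the sum, 12.4 kcal/mol, stands 0.1 kcal/mol away, within the allowance. This step is one of the 67 steps counted.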